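What happens in the step `CC[N:8]=[N+:4]=[N-:5].C/[CH:2]=[CH:6]\OC(F)(F)F>>CC[N:8]1[N:4]=[N:5][C@H:2](C)[C@@H:6]1OC(F)(F)F`, what does its transition state look like, and how high is the barrier?

The forecaster's first thought on seeing the structures was that the azide would add across the double bond in a single transition state. Let us name the players before going on. The step drawn here, read from left to right, is a 1,3-dipolar cycloaddition of an azide to an alkene. Partner A is `CC[N:8]=[N+:4]=[N-:5]`, which bears N4, N5 and N8, and partner B is `C/[CH:2]=[CH:6]\OC(F)(F)F`, which bears C2 and C6. Now read the drawing. N8 bears the ethyl group, C2 bears the methyl group, and C6 bears the trifluoromethoxy group through its oxygen. Two bonds form, N8-C6 and N5-C2. The product ring holds five atoms: N8, N4, N5, C2 and C6.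

From there the forecaster went on to the two new bonds. The forecaster reasoned that the oxygen lone pair would polarize the double bond. C2 should then be the nucleophilic end, and C6 should carry a partial positive charge. The forecaster judged that N5 would be the electrophilic end of the azide and that N8 would be its nucleophilic end. N5-C2 should therefore be the tighter contact at the transition state, and N8-C6 should be the looser one. The forecaster thought the difference would stay moderate because the trifluoromethoxy group should be only a weak donor. For the barrier, the forecaster expected the loss of translational and rotational freedom to add an entropic penalty to the electronic climb. The forecaster pictured a structure that would keep much alkene and azide character while it would already hold substantial bonding. It concluded that the transition state would be central.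

Now let us walk through the calculation, one question at a time. The path has a single stage, and the saddle point carries a single imaginary frequency of 433i cm-1.

How long are the two new contacts? Begin with the nitrogen that carries the ethyl group. The optimised saddle point has N8-C6 measuring 2.16 Å at the transition state. The forecast of 2.36 Å for N8-C6 came out 0.20 Å too long.

Turning to the terminal nitrogen, the same structure has N5-C2 measuring 2.11 Å. The forecast of 2.12 Å for N5-C2 came out 0.01 Å too long, which counts as a hit. N5-C2 at the transition state, 2.11 Å, is shorter than N8-C6, 2.16 Å. The finished ring has N8-C6 measuring 1.42 Å at the product end of the path and N5-C2 measuring 1.48 Å.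

What about the motion across the saddle? Of the stretching of the two forming bonds in the imaginary mode, N8-C6 makes up 42%. Likewise, of the stretching of the two forming bonds in the imaginary mode, N5-C2 makes up 58%.

Next, how far have the bonds come? Bond orders are Wiberg bond orders in the IAO basis, at B3LYP-D3(BJ)/def2-SVP. The saddle point has N8-C6 with a bond order of 0.32 at the transition state and N5-C2 with a bond order of 0.37. The azide chain shows N8-N4 with a bond order of 1.43 and N4-N5 with a bond order of 2.07, and the carbon chain shows C6-C2 with a bond order of 1.50. N8-C6 has made 31% of its change in bond order, and N5-C2 has made 38% of its change in bond order. On average the two forming bonds stand at 34% of their change in bond order. As for the look of the saddle point, the blind forecast that the transition state would be central does not hold: the transition state is early.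

That leaves the energy, so we need the terms of the account. Here the level is ωB97M-V/def2-TZVP//B3LYP-D3(BJ)/def2-SVP in the gas phase, energies are told in free energy (harmonic, 1 atm) and a barrier is measured from the separated molecules, save where something else is named. What does it cost the two molecules to take up this geometry? The electronic distortion energy of partner B at B3LYP-D3(BJ)/def2-SVP in the gas phase, 9.4 kcal/mol, is smaller than that of partner A, 22.7 kcal/mol. Against that cost stands an electronic interaction energy of -18.4 kcal/mol between the two distorted partners at the transition state at B3LYP-D3(BJ)/def2-SVP in the gas phase. On the frontier orbitals, the gap from the HOMO of partner A to the LUMO of partner B at B3LYP-D3(BJ)/def2-SVP, 7.1 eV, is larger than the gap from the HOMO of partner B to the LUMO of partner A at B3LYP-D3(BJ)/def2-SVP, 6.3 eV.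

Now for the heights on the path. The electronic profile has a 13.6 kcal/mol barrier in electronic energy above the separated molecules at B3LYP-D3(BJ)/def2-SVP in the gas phase. The step as a whole has a -18.0 kcal/mol reaction energy in free energy (harmonic, 1 atm) between the separate, relaxed molecules of the two sides at ωB97M-V/def2-TZVP//B3LYP-D3(BJ)/def2-SVP in the gas phase. The climb that answers your question is a 35.0 kcal/mol barrier in free energy (harmonic, 1 atm) above the separated molecules at ωB97M-V/def2-TZVP//B3LYP-D3(BJ)/def2-SVP in the gas phase. The blind forecast of 34.0 kcal/mol for the barrier in free energy (harmonic, 1 atm) above the separated molecules at ωB97M-V/def2-TZVP//B3LYP-D3(BJ)/def2-SVP in the gas phase came out 1.0 kcal/mol too low, which counts as a hit.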